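The first thing a forecaster would want to know from the structures is which atom attacks which. The step as drawn is `Cc1cc(C)c[n:2]c1.C[C:1]1(C(F)(F)F)[O:8][O:4]1>>Cc1cc(C)c[n+:2]([O-:8])c1.C[C:1](C(F)(F)F)=[O:4]`. The step drawn here, read from left to right, is an oxidation of a pyridine at nitrogen to its N-oxide by a dioxirane. Partner A is `Cc1c[n:2]cc(C)c1`, which bears N2, and partner B is `C[C:1]1(C(F)(F)F)[O:8][O:4]1`, which bears C1, O4 and O8.

What can be read off the drawing alone? Partner B is a three-membered ring with a methyl group and a trifluoromethyl group on its carbon. Partner A carries two methyl groups, both meta to its nitrogen. Three bonds are drawn as changing: N2-O8 forms, while O8-O4 and O8-C1 break. O4-C1 rises to a double bond in the ketone.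

The forecaster pictured the lone pair of N2 attacking O8, and it reasoned that the electrons of O8-O4 should collapse onto O4. It reasoned that C1 could not stay bonded to two oxygens once the ring had opened. The forecaster argued that the trifluoromethyl group should make O8 strongly electrophilic. It reasoned that the two methyl groups should make N2 a somewhat better donor. The forecaster judged the barrier from that meeting of a good donor and an aggressive oxidant. The forecaster expected a strongly exothermic step from the new carbonyl double bond, and it reasoned that the transition state should therefore sit early. The forecaster expected N2-O8 to be still long there, and it expected O8-C1 to have stretched only a little.

Each of those claims needs a number, and each number needs a stated convention. What follows is electronic energy with zero-point energy at ωB97M-V/def2-TZVP on geometries from B3LYP-D3(BJ)/def2-SVP in the gas phase, with each barrier counted from the separated molecules, wherever nothing else is named. What lies between the two sides of the step? Between them stands a reaction energy that comes to -28.7 kcal/mol between the separate, relaxed molecules of the two sides, in electronic energy with zero-point energy at ωB97M-V/def2-TZVP//B3LYP-D3(BJ)/def2-SVP in the gas phase. And what has to be climbed on the way? The way there passes over a barrier that comes to 11.8 kcal/mol above the separated molecules, in electronic energy with zero-point energy at ωB97M-V/def2-TZVP//B3LYP-D3(BJ)/def2-SVP in the gas phase. The blind forecast of 9.0 kcal/mol for the barrier in electronic energy with zero-point energy above the separated molecules at ωB97M-V/def2-TZVP//B3LYP-D3(BJ)/def2-SVP in the gas phase lies 2.8 kcal/mol under the calculated value.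

Is there a genuine saddle point to examine, and is anything hidden along the path? The structure has a single imaginary frequency of 304i cm-1, and the path runs in one stage.

Now the geometry, bond by bond. What about the bond being made? The optimised structure has N2-O8 at 1.83 Å at the transition state. The forecast of 2.05 Å for N2-O8 is 0.22 Å longer than the calculated value. Its end point on the path is N2-O8 at 1.28 Å at the product end of the path. The oxygen-oxygen bond comes next, with O8-O4 at 1.50 Å at the reactant end of the path and O8-O4 at 1.91 Å at the transition state. And the remaining ring bond? The path opens with O8-C1 at 1.37 Å at the reactant end of the path and reaches O8-C1 at 1.43 Å at the transition state. The forecast of 1.50 Å for O8-C1 is 0.07 Å longer than the calculated value and counts as a hit.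

What does it cost to reach that shape? Each partner pays its own price, and the electronic distortion energy of partner B at B3LYP-D3(BJ)/def2-SVP in the gas phase, 28.1 kcal/mol, is larger than that of partner A, 1.6 kcal/mol. Once distorted, the two partners meet with an electronic interaction energy of -30.2 kcal/mol between the two distorted partners at the transition state at B3LYP-D3(BJ)/def2-SVP in the gas phase.

Which pair of frontier orbitals stands closer? The gap from the HOMO of partner B to the LUMO of partner A at B3LYP-D3(BJ)/def2-SVP, 7.4 eV, is larger than the gap from the HOMO of partner A to the LUMO of partner B at B3LYP-D3(BJ)/def2-SVP, 5.4 eV. How much charge then moves between the partners? The terms come first: the charges are IAO charges and the bond orders are of Wiberg's kind, in the IAO basis, at B3LYP-D3(BJ)/def2-SVP. Partner A has given up 0.48 e of charge at the transition state, and partner B has taken up 0.48 e of charge at the transition state. Where does it leave and where does it arrive? The path sets out with N2 with a charge of -0.28 e at the reactant end of the path and arrives at N2 with a charge of -0.02 e at the transition state. The same two points give O4 with a charge of -0.23 e at the reactant end of the path and O4 with a charge of -0.47 e at the transition state.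

One question remains: how far has each bond travelled by the saddle point? N2-O8 has made 38% of its change in bond order, O8-O4 has made 52% of its change in bond order, and O8-C1 has made 10% of its change in bond order. On average the three forming and breaking bonds stand at 33% of their change in bond order. The blind forecast that the transition state would be early holds: the transition state is early.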